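`c1ccc([N+:4](=[CH2:5])[O-:7])cc1.NC(=O)[CH:2]=[CH2:8]>>NC(=O)[C@H:2]1[O:7][N:4](c2ccccc2)[CH2:5][CH2:8]1`

`CC[N+:4](=[CH2:5])[O-:7].NC(=O)[CH:2]=[CH2:8]>>CC[N:4]1[CH2:5][CH2:8][C@@H:2](C(N)=O)[O:7]1`

One class holds both reactions shown: taken from left to right as drawn, either one is a 1,3-dipolar cycloaddition of a nitrone to an alkene.

One change between the two: the group on N4 is phenyl in the phenyl member and ethyl in the ethyl member. Each left-hand side holds two separate molecules. One is the nitrone, with a double bond between C5 and N4, a single bond from N4 to O7, a formal plus charge on N4 and a formal minus charge on O7. The other is the alkene, with a double bond between C8 and C2 and the carbamoyl group on C2. Each right-hand side holds one molecule, built on a ring of five atoms: O7, N4, C5, C8, C2, and back to O7.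

Two bonds are new on the right, in both members: C5-C8 and O7-C2. Gone are the two double bonds: C5-N4 drops to a single bond, and C8-C2 drops to a single bond. The formal charges on N4 and O7 are gone too.

The changed group stands directly on N4 on both sides, on an atom whose bonds change. On the right, N4 is a ring atom and the group hangs off the ring there. It is next to C5 and O7, which both take a new bond; C8 and C2 lie one atom beyond those.

Lower means further towards the negative; at 1.0 kcal/mol or less apart, two reaction energies are too close to call; neither the kind of energy nor the level changes: each number is an electronic reaction energy at B3LYP-D3(BJ)/def2-SVP; right-hand side less left-hand side, taken between the separate, relaxed molecules of the two sides: that is either member's reaction energy; the four numbers rest on the structures optimised in the gas phase.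

In the gas phase, -39.9 kcal/mol is computed as the reaction energy of the phenyl member, -34.3 kcal/mol as that of the ethyl member, so that the phenyl member lies 5.6 kcal/mol lower.

For the reaction energy in a conductor-like polarizable continuum model of toluene the calculation returns -37.0 kcal/mol for the phenyl member and -31.3 kcal/mol for the ethyl member: a difference of 5.7 kcal/mol, and the phenyl member lies lower.

The difference, the ethyl member's reaction energy less the phenyl member's, is itself a reaction energy: that of a formal exchange, the ethyl member's reaction run forwards and the phenyl member's run backwards.

The shifts from the gas phase to the conductor-like model of toluene are +2.9 kcal/mol (the phenyl member) and +3.0 kcal/mol (the ethyl member); with its sign, the difference is +5.6 kcal/mol before and +5.7 kcal/mol after the change, 0.1 kcal/mol apart.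

In this class, where 286 pairs of 353 reactions are counted, signs aside, the median is 2.1 kcal/mol for a reaction energy's shift and 0.4 kcal/mol for a difference's change, and 0.7 kcal/mol bounds the change in eight pairs out of ten; a lower member can be named in the gas phase in 195 pairs: in the conductor-like model of toluene the same member is lower in 176, the other in none, and the call is too close in 19; this pair is part of that count.

If a further pair from the class is to be judged, no correction is applied: the difference in the gas phase is taken over in the conductor-like model of toluene, and eight times out of ten that misses by 0.7 kcal/mol or less; of the 195 ranked pairs the ranking survives in 176; for a single reaction energy the median shift is 2.1 kcal/mol, two times the difference's 0.4 kcal/mol or more; the counts compare one setting with the other and give no verdict on the continuum model.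

In this pair the difference changes by 0.1 kcal/mol, within the rule's 0.7 kcal/mol; the ranking is the same both times: the phenyl member lies lower in the gas phase and in the conductor-like model of toluene.

How often such an estimate holds was counted on some computed cases of the class; for further cases it may hold less often.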